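`FC(F)[CH2:1][OH:5].CS(=O)(=O)/[N:6]=[CH:8]/c1ccccc1`

The alcohol carries a difluoromethyl group on C1, and the same carbon bears the hydroxyl oxygen O5 and two hydrogens, one of them H1; O5 bears H5. The imine has C8 doubly bonded to N6. C8 carries a phenyl ring and one hydrogen, and N6 carries a methanesulfonyl group, attached through sulfur, which in turn bears two oxygens and a methyl group. The step as drawn is `FC(F)[CH2:1][OH:5].CS(=O)(=O)/[N:6]=[CH:8]/c1ccccc1>>FC(F)[CH:1]=[O:5].CS(=O)(=O)[NH:6][CH2:8]c1ccccc1`. As drawn, from left to right, this step is an uncatalysed transfer of two hydrogens from an alcohol to an imine. In the alcohol the reacting atoms are C1 and O5, with H1 and H5 on them; in the imine they are the two ends of the double bond, C8 and N6. Hydrogen H1 passes from carbon to carbon: H1-C1 breaks and H1-C8 forms. Hydrogen H5 passes from oxygen to nitrogen: O5-H5 breaks and H5-N6 forms. C1-O5 rises to a double bond, and C8-N6 drops to a single bond. The product from the alcohol is an aldehyde, with C1 bearing one hydrogen and the difluoromethyl group. The product from the imine is a sulfonamide: N6 now bears the former H5, and C8 now bears two hydrogens, as a methylene group between N6 and the phenyl ring. Gas phase, electronic energies, barriers from the separated molecules; the geometries come from B3LYP-D3(BJ)/def2-SVP. Between M06-2X/def2-TZVP and ωB97M-V/def2-TZVP this step's barrier moves by -0.7 kcal/mol: from 33.1 kcal/mol to 32.4 kcal/mol. Computed alike, 188 steps of its class show a median move of -0.1 kcal/mol; eight of ten moves range from -0.7 kcal/mol to +0.3 kcal/mol: this step lies at the lower edge of that span. The class's median move, -0.1 kcal/mol, is slight, and the allowance is what counts; on a next step computed alike the M06-2X/def2-TZVP barrier and the class's median together estimate the barrier that ωB97M-V/def2-TZVP would give, allowance 0.6 kcal/mol: in eight of ten cases or more a counted step stayed within the allowance. The bare distance between this step's two barriers is 0.7 kcal/mol; after the median is added the sum, 33.0 kcal/mol, stands 0.6 kcal/mol away, within the allowance. This step does not belong to the 188 steps counted.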